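In `O=[C:1]1CN2C[CH:8]1[CH2:7]2>>O=[CH:1]CN1C[CH:8]=[CH:7]1`, the bond to make is C1-H7 and the bonds to break are C7-H7 and C1-C8. This step is classed by the bonds that change in it: a carbon-hydrogen bond forms, a carbon-carbon bond breaks, a carbon-hydrogen bond breaks and a carbon-carbon single bond becomes a double bond; the other members are steps that start from one molecule, taken from two public data sets and computed anew, that share this pattern. The class takes in which changing bonds share an atom and leaves out all else in a structure; in size the members go up to 10 non-hydrogen atoms.

The starting material is a bridged bicyclic ketone with seven non-hydrogen atoms. C1 is the carbonyl carbon: it carries the oxygen, C8 and a methylene group that leads to the nitrogen. C8 is a bridgehead carbon with one hydrogen, bonded to C1, to C7 and to a second methylene group that also leads to the nitrogen. C7 is a methylene carbon lying between C8 and the nitrogen, and H7 is one of its two hydrogens. The nitrogen is the other bridgehead, with three carbon neighbours. The nitrogen, C7, C8 and the second methylene carbon make up a four-membered ring, and C1 with its methylene group spans C8 and the nitrogen as a two-atom bridge. The product is new in two places: C1 now bears the former H7 as the hydrogen of an aldehyde group, at the end of a side chain on the nitrogen, and C8-C7 rises to a double bond inside the four-membered ring, with C7 and C8 each bearing one hydrogen.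

The geometries come from B3LYP-D3(BJ)/def2-SVP; the barriers, electronic energies in the gas phase, count from the minimum at the reactant end of the path. Between B3LYP/def2-SVP and B3LYP-D3(BJ)/def2-SVP this step's barrier moves by +0.1 kcal/mol: from 85.3 kcal/mol to 85.4 kcal/mol. In its class, 309 steps computed alike, the same change comes to -0.2 kcal/mol in the median and to between -0.6 kcal/mol and +0.3 kcal/mol in eight of ten: this step lies inside that span. A small median move, -0.2 kcal/mol: the allowance is what to mind; for a next step computed alike expect the barrier at B3LYP-D3(BJ)/def2-SVP within 0.5 kcal/mol of its barrier at B3LYP/def2-SVP plus the class's median: eight of ten or more of the counted steps lay inside. On this step itself the barrier at B3LYP/def2-SVP lies 0.1 kcal/mol from the one at B3LYP-D3(BJ)/def2-SVP; the median added brings it to 85.1 kcal/mol, 0.3 kcal/mol away: within the allowance; on this step the median added makes the miss larger, not smaller. The 309 steps counted include this step.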